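Look at the board with me: `CC(=O)[C:2]#[N+:6][O-:8].O=C/[CH:3]=[CH:1]/C(F)(F)F>>CC(=O)[C:2]1=[N:6][O:8][C@@H:1](C(F)(F)F)[C@@H:3]1C=O`. The step drawn here, read from left to right, is a 1,3-dipolar cycloaddition of a nitrile oxide to an alkene. Which bonds have to be made, and which ones go? You have to make two, C2-C3 and O8-C1, and no bond breaks outright as drawn. What happens to the multiple bonds, then? The C2-N6 triple bond drops to a double bond, and the C3-C1 double bond drops to a single bond. Now the molecules. On the left you have a nitrile oxide, `CC(=O)[C:2]#[N+:6][O-:8]`: C2 carries an acetyl group and is triply bonded to N6, which bears a formal positive charge, while O8 on N6 bears a formal negative charge. Its partner is the alkene `O=C/[CH:3]=[CH:1]/C(F)(F)F`: C3 carries a formyl group, C1 carries a trifluoromethyl group, and these two groups stand trans across the double bond. And on the right? You find one molecule, `CC(=O)[C:2]1=[N:6][O:8][C@@H:1](C(F)(F)F)[C@@H:3]1C=O`, with a five-membered ring built from C2, N6, O8, C1 and C3, and with no formal charges. What do you see at C1 and C3 in that ring? Each holds one hydrogen, and each is a stereocentre with its configuration as drawn. Reaction energies are differences between the separate, relaxed molecules of the two sides; all energies are electronic energies in the gas phase; one set of geometries, optimised at B3LYP-D3(BJ)/def2-SVP, serves both levels. This step's reaction energy reads -38.7 kcal/mol at B3LYP/def2-SVP and -46.1 kcal/mol at B3LYP-D3(BJ)/def2-SVP; the shift is -7.4 kcal/mol. Within the class, over 1,539 counted steps, the same change of level shifts the reaction energy by -7.3 kcal/mol in the median, by -8.8 kcal/mol to -5.9 kcal/mol in eight of ten; among those counted, this step lies inside that span. Given a further step of the class, the class's rule gives that step's reaction energy at B3LYP-D3(BJ)/def2-SVP as the one at B3LYP/def2-SVP less 7.3 kcal/mol, usually to within 1.5 kcal/mol (how far that span reaches from its median); the margin tells how well the one level can stand in for the other in this class, not how accurate either is. Worked on this step, -38.7 kcal/mol less 7.3 kcal/mol makes -46.0 kcal/mol; at B3LYP-D3(BJ)/def2-SVP the calculation gives -46.1 kcal/mol; the difference, 0.1 kcal/mol, is inside the margin.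

How often such an estimate holds was counted on some computed cases of the class; for further cases it may hold less often.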